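Which bonds have to break and which change their order in `C[C:9]1=[C:3](Cl)[C:7](=[O:4])[C:2](=[O:5])[O:1]1>>C[C:9]([C:3](Cl)=[C:7]=[O:4])=[O:1].[C-:2]#[O+:5]`, and how is the barrier of this step corrected between two kinds of energy?

As drawn, from left to right, this step is a loss of carbon monoxide from a furan-2,3-dione to an alpha-oxoketene.

The bonds that have to break are O1-C2 and C2-C7, and no bond forms between atoms that were apart in the reactant. These two are the bonds that hold C2 in the ring, so C2 and its oxygen O5 leave as a separate molecule.

The reactant is a five-membered ring of O1, C2, C7, C3 and C9. The ring oxygen O1 links C2 to C9. C2 and C7 are neighbouring carbonyl carbons: C2 bears O5 and C7 bears O4. C3 and C9 are joined by the one carbon-carbon double bond of the ring; C3 carries a chlorine atom and C9 a methyl group.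

With C2 gone, the electrons of the remaining atoms are drawn anew along the chain O1, C9, C3, C7. O1-C9 rises to a double bond. C3-C9 drops to a single bond. C7-C3 rises to a double bond. In the departing molecule, C2-O5 rises to a triple bond.

The ring is gone from the product `C[C:9](=[O:1])[C:3](Cl)=[C:7]=[O:4]`, an open chain in which O1 is a carbonyl oxygen on C9, beside the methyl group, and C7 bears two double bonds, one to C3 and one to O4, with the chlorine atom on C3. The other product, `[C-:2]#[O+:5]`, is the two-atom molecule of C2 and O5, drawn with a negative formal charge on C2 and a positive one on O5.

Both barriers count from the reactant at its lowest located minimum, at B3LYP-D3(BJ)/def2-SVP, with geometries and harmonic frequencies of that level, as an ideal gas at 298.15 K and 1 atm; in this class one molecule passes through the saddle point.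

Added here are the changes in zero-point energy and thermal enthalpy and the entropy term, which is minus the temperature times the change in entropy.

30.7 kcal/mol in electronic energy, 26.7 kcal/mol in free energy: a correction of -4.0 kcal/mol.

One molecule keeps its translation and nearly all its rotation: the entropy term alone comes to -1.8 kcal/mol.

Over 313 counted reactions of the class: a median of -4.0 kcal/mol, -4.5 kcal/mol to -3.2 kcal/mol for four in five; here it lies inside that range.

A margin of 0.8 kcal/mol around the electronic barrier less 4.0 kcal/mol took in at least four in five of these reactions: keep it for a further reaction.

Here: 30.7 kcal/mol less 4.0 kcal/mol leaves 26.7 kcal/mol, against 26.7 kcal/mol computed: 0.0 kcal/mol apart, inside the margin.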